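On the pyrone `C[c:2]1[cH:8][cH:5]c(=O)o[cH:7]1` a methyl group sits on C2, the ring neighbour of both C7 and C8. C7 bears one hydrogen and is bonded to the ring oxygen; C5 bears one hydrogen and is bonded to the carbonyl carbon. C8 also bears one hydrogen. On the alkyne `COB(OC)[C:6]#[CH:9]`, C6 carries a boron atom with two methoxy groups, and C9, the terminal carbon, carries a hydrogen. Written out whole, the step is `C[c:2]1[cH:8][cH:5]c(=O)o[cH:7]1.COB(OC)[C:6]#[CH:9]>>COB(OC)[C:6]1=[CH:9][C@H:5]2C(=O)O[C@@H:7]1[C:2](C)=[CH:8]2`. As drawn, from left to right, this step is a Diels-Alder reaction of a 2-pyrone with an alkyne.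

The six-membered pyrone ring holds C5, C8, C2, C7, the ring oxygen and the carbonyl carbon. Drawn with localised bonds, it has C5-C8 and C2-C7 as its carbon-carbon double bonds, with the single bond C8-C2 between them. C5 and C7 are the ends of that four-carbon run, and they are the atoms that meet the alkyne. C5 pairs with C9 and C7 pairs with C6: C5-C9 forms, and C7-C6 forms. C8-C2 rises to a double bond. C5-C8 drops to a single bond, and C2-C7 drops to a single bond. C9-C6, a triple bond in the alkyne, is a double bond in the product.

The product has a new six-membered carbocycle through C5, C9, C6, C7, C2 and C8, bridged across C5 and C7 by the carbonyl carbon and the ring oxygen. C5 and C7 are now saturated bridgeheads, each with one hydrogen; the boron stays on C6 and the methyl group on C2.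

The geometries come from B3LYP-D3(BJ)/def2-SVP; the barriers, electronic energies in the gas phase, count from the separated molecules. Between B3LYP-D3(BJ)/def2-SVP and ωB97M-V/def2-TZVP this step's barrier moves by +5.0 kcal/mol: from 14.0 kcal/mol to 19.0 kcal/mol. The class's own record, 77 steps computed alike: a median move of +4.7 kcal/mol, eight of ten from +4.0 kcal/mol to +8.1 kcal/mol: this step lies inside that span. In eight of ten or more of these steps the class's median, added to the barrier at B3LYP-D3(BJ)/def2-SVP, gave the barrier at ωB97M-V/def2-TZVP to within 3.4 kcal/mol: on a next step of the class computed alike allow for that much. For this step too the sum came within the allowance: 18.7 kcal/mol, 0.3 kcal/mol from its barrier at ωB97M-V/def2-TZVP; without the median added the miss is 5.0 kcal/mol; this step is one of the 77 steps counted.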